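`C[C:2]([CH:1]=[CH2:3])=[CH2:7].COC(=O)[C:9](F)=[CH2:6]`

The question: what does exchanging the methyl group on C2 of the diene for a methoxy group do to the barrier of this cycloaddition and to its transition state?

Both reactions use the same dienophile, `[CH2:6]=[C:9](F)C(=O)OC`, with fluorine and the ester group on C9 and a methylene end at C6. Both dienes have the same chain of four carbons, C3, C1, C2 and C7, and the methyl member is drawn as `C[C:2]([CH:1]=[CH2:3])=[CH2:7].COC(=O)[C:9](F)=[CH2:6]>>COC(=O)[C@@:9]1(F)[CH2:3][CH:1]=[C:2](C)[CH2:7][CH2:6]1`. The methoxy member has the diene `[CH2:3]=[CH:1][C:2](=[CH2:7])OC` in its place and gives `COC(=O)[C@:9]1(F)[CH2:3][CH:1]=[C:2](OC)[CH2:7][CH2:6]1`. In each reaction two bonds form, C3-C9 and C7-C6, and a ring of six carbons closes. C1-C2 rises to a double bond, while C3-C1, C2-C7 and C9-C6 each drop to a single bond.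

The one change sits on C2. That atom takes part in neither new bond; it is joined directly to C7, one end of C7-C6, and to C1. C3, the end of the other new bond, is reached from C2 through C1. Three questions stand open. Does the barrier change, and which way? Which new bond has come further in each transition state? What charge sits on C7, the atom beside the changed group, and on C9?

What follows is electronic energy at ωB97M-V/def2-TZVP on geometries from B3LYP-D3(BJ)/def2-SVP in the gas phase, with each barrier counted from the separated molecules, wherever nothing else is named. In the calculation, going from the methyl member to the methoxy member raises the barrier in electronic energy above the separated molecules at ωB97M-V/def2-TZVP//B3LYP-D3(BJ)/def2-SVP in the gas phase by 1.3 kcal/mol, from 19.5 kcal/mol to 20.8 kcal/mol. For the same pair, the barrier in electronic energy above the separated molecules at B3LYP-D3(BJ)/def2-SVP in the gas phase for the methyl member, 12.5 kcal/mol, and that for the methoxy member, 13.3 kcal/mol, are about the same.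

Now the transition states. In each member the reacting atoms form a ring of six atoms, in the exo arrangement. By bond order is meant the Wiberg bond order in the IAO basis, by charge the IAO charge, at B3LYP-D3(BJ)/def2-SVP. Along the path, the transition state is early in both members.

The new bond at C7 stands beside the changed group, and C7-C6 is the one to take up, then C3-C9. Looking at the optimised structures, at the transition state of the methyl member, C7-C6 is further along than C3-C9, and C7-C6 is further along than C3-C9 at the transition state of the methoxy member. The two members are about the same in the share of its change in bond order that C3-C9 has made, the share of its change in bond order that C7-C6 has made, the charge on C3 and the charge on C6, all at the transition state. As for where the step ends, the reaction energy in electronic energy between the separate, relaxed molecules of the two sides at ωB97M-V/def2-TZVP//B3LYP-D3(BJ)/def2-SVP in the gas phase for the methyl member, -49.8 kcal/mol, and that for the methoxy member, -49.6 kcal/mol, are about the same.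

The charges on C9 and C7 come next. The calculation has C9 with a charge of 0.22 e at the transition state of the methyl member, beside C9 with a charge of 0.20 e at the transition state of the methoxy member. At C7, the atom bonded to C2, the charge on C7 at the transition state of the methyl member, -0.25 e, is more positive than that at the transition state of the methoxy member, -0.31 e.

Which charge on C7 goes with the lower barrier in this pair?

In this pair the lower barrier in electronic energy above the separated molecules at ωB97M-V/def2-TZVP//B3LYP-D3(BJ)/def2-SVP in the gas phase goes with the less negative charge on C7 at the transition state.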